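`[RhH:1]<-1(<-[C-]#[O+])(<-[P:2](c2ccccc2)(C)C)(<-[CH:4]([C@@]2(CC[C@@H](O2)[C@H](C(=O)O)CO)C)=[CH2:3]1)<-[C-]#[O+]>>[Rh:1](<-[C-]#[O+])(<-[C-]#[O+])([C@@H:4]([C@@]1(CC[C@H]([C@@H](CO)C(=O)O)O1)C)[CH3:3])<-[P:2](c1ccccc1)(C)C` I start at the carboxylic acid end of the chain. Its carbon hangs on a methine carbon that also carries a hydroxymethyl group. That methine sits on a tetrahydrofuran ring, at a carbon beside the ring oxygen. I cross the oxygen. The ring carbon on the far side bears a methyl group and C4. C4 is joined by a double bond to the terminal methylene C3, and that pair leans side-on against Rh1. The acid, the hydroxyl group and the ring oxygen all stay away from the metal in the drawing. Now I am at the metal. The ligands on Rh1 at the start include dimethylphenylphosphine and two carbon monoxide ligands. H1 sits directly on Rh1 as a hydride.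

I need to know where my numbers come from. The energies and coordinates are those of OrbMol v2, a neural network potential. Which end of the alkene takes the hydrogen? In the drawing C3-H1 forms while Rh1-H1 and Rh1-C3 break. In the end structure C3 is a methyl group and C4 is bonded to Rh1 alone. What happens here is an insertion of an alkene into a rhodium-hydrogen bond that gives the branched alkyl. The ring and its side chain carry the same groups on both sides of the step. This is one step of the cycle, from a complex taken as already formed. I note the limit of what I have. Forms with the ligands rearranged were not computed.

Now the open questions. Does the alkene sit ready for the hydrogen at the outset? The alkene starts turned across the bond from Rh1 to H1 and must line up on the way. How far has H1 travelled at the transition state? Rh1-H1 is 1.56 Å before the step and 1.61 Å in the transition structure. C3-H1 runs from 1.62 Å in the transition structure to 1.09 Å after the step. What shape does the hydrogen bridge take? At the saddle point the angle C4-Rh1-H1 comes to 77°. The angle Rh1-H1-C3 is 87° at the saddle point. How do the two carbons sit on the metal at that point? At the saddle point Rh1-C3 reads 2.23 Å. Rh1-C4 is 2.14 Å at the transition state. What happens to the double bond? C4-C3 passes from 1.40 Å before the step to 1.43 Å in the transition state and to 1.53 Å after the step. Does the phosphorus stay on the metal? Rh1-P2 moves from 2.36 Å before the step to 2.31 Å at the saddle.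

What does the step cost? OrbMol v2 was fitted to ωB97M-V/def2-TZVPD; a small network taught at this level on like steps corrected its electronic energies. The electronic energies include no zero-point energy, and a hydrogen moves in this step. Counting starts at the starting minimum, in gas-phase electronic energy. I read a barrier that comes to 14.2 kcal/mol. The barrier rests on one initial conformer. The end lies 6.4 kcal/mol below the start. The alkyl complex faces a return barrier of 20.6 kcal/mol.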